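Which groups sit on the reacting atoms? The nitrile oxide `N#Cc1cccc([C:1]#[N+:4][O-:7])c1` has the chain C1, N4, O7. C1 carries the benzene ring with its cyano group in the meta position, N4 bears a formal positive charge and O7 a formal negative one. The alkyne `C[C:2]#[C:9]Br` has a methyl group on C2 and a bromine on C9. The atoms that can take up new bonds are C1 and O7 on one molecule, C2 and C9 on the other.

Which alkyne carbon goes to which end? Two pairings exist, and in each the reacting atoms form a ring of five atoms at the transition state. In the bromo-bearing carbon at carbon path, C1-C9 forms and O7-C2 forms: `N#Cc1cccc([C:1]#[N+:4][O-:7])c1.C[C:2]#[C:9]Br>>C[c:2]1[o:7][n:4][c:1](-c2cccc(C#N)c2)[c:9]1Br`. The bromine then sits on the ring carbon next to C1, which bears the aryl ring, and the methyl group sits on the ring carbon next to O7, as in `C[c:2]1[o:7][n:4][c:1](-c2cccc(C#N)c2)[c:9]1Br`. In the bromo-bearing carbon at oxygen path, C1-C2 forms and O7-C9 forms: `N#Cc1cccc([C:1]#[N+:4][O-:7])c1.C[C:2]#[C:9]Br>>C[c:2]1[c:1](-c2cccc(C#N)c2)[n:4][o:7][c:9]1Br`. Here the methyl-bearing carbon stands next to C1 and the bromine-bearing carbon next to O7, as in `C[c:2]1[c:1](-c2cccc(C#N)c2)[n:4][o:7][c:9]1Br`. In both products C1-N4 and C2-C9 remain as ring bonds, and N4 stays bonded to O7.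

What would one expect from these structures alone? The forecaster reasoned that the electronic pushes of the methyl group and the bromine would roughly cancel. It reasoned that the decision would then fall to the size of the groups and to the inductive character of C9. The forecaster thought that C9 at C1 would force the large bromine close to the aryl ring. It thought that C9 at O7 would place the bromine beside an unencumbered oxygen, and that the small methyl group would meet the aryl ring in a far milder contact. The forecaster argued that the inductively depleted C9 would be a good partner for the nucleophilic O7, and that C2 would suit the electrophilic C1. The forecaster expected that the bromo-bearing carbon at oxygen path would have the lower barrier by a moderate margin.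

Now the energies. Unless something else is named, an energy here is an electronic energy at ωB97M-V/def2-TZVP on geometries from B3LYP-D3(BJ)/def2-SVP in the gas phase and a barrier is counted from the separated molecules. The blind forecast that the bromo-bearing carbon at oxygen path would have the lower barrier does not hold: the barrier in electronic energy above the separated molecules at ωB97M-V/def2-TZVP//B3LYP-D3(BJ)/def2-SVP in the gas phase on the bromo-bearing carbon at carbon path, 15.1 kcal/mol, is lower than that on the bromo-bearing carbon at oxygen path, 17.8 kcal/mol. The blind forecast of 1.5 kcal/mol for the gap by which the bromo-bearing carbon at oxygen path would lie below the other, both barriers taken in electronic energy above the separated molecules at ωB97M-V/def2-TZVP//B3LYP-D3(BJ)/def2-SVP in the gas phase, came out 4.2 kcal/mol too large.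

What does this make of the fork? The bromo-bearing carbon at carbon path is favoured over the bromo-bearing carbon at oxygen path, of the paths computed. The barrier in electronic energy above the separated molecules at ωB97M-V/def2-TZVP//B3LYP-D3(BJ)/def2-SVP in the gas phase of the bromo-bearing carbon at carbon path lies 2.7 kcal/mol below that of the bromo-bearing carbon at oxygen path.

How far have the new bonds come at the two saddle points? By bond order is meant the Wiberg bond order in the IAO basis, by charge the IAO charge, at B3LYP-D3(BJ)/def2-SVP. Each path has one new carbon-carbon bond and one new carbon-oxygen bond to follow. The transition state is early in both paths. In the calculation, C1-C9 stands at 20% of its change in bond order at the transition state of the bromo-bearing carbon at carbon path, and O7-C2 stands at 17% of its change in bond order. The other pairing gives this: C1-C2 stands at 20% of its change in bond order at the transition state of the bromo-bearing carbon at oxygen path, and O7-C9 stands at 17% of its change in bond order. C1-C2 and O7-C9 are about equally far along at the transition state of the bromo-bearing carbon at oxygen path.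

Where do the two saddle points differ in charge? The atoms of the nitrile oxide come first: the two paths are about the same in the charge on C1 and the charge on O7, all at the transition state. Of the alkyne carbons, the calculation has C9 with a charge of -0.24 e at the transition state of the bromo-bearing carbon at carbon path and C2 with a charge of 0.02 e. The other path has C9 with a charge of -0.17 e at the transition state of the bromo-bearing carbon at oxygen path and C2 with a charge of -0.07 e.

Behind the saddle points stand the two products. The reaction energy in electronic energy between the separate, relaxed molecules of the two sides at ωB97M-V/def2-TZVP//B3LYP-D3(BJ)/def2-SVP in the gas phase on the bromo-bearing carbon at carbon path, -88.9 kcal/mol, is lower than that on the bromo-bearing carbon at oxygen path, -86.3 kcal/mol.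

How does the gap look with the method of the geometries? The barrier in electronic energy above the separated molecules at B3LYP-D3(BJ)/def2-SVP in the gas phase on the bromo-bearing carbon at carbon path, 11.3 kcal/mol, is lower than that on the bromo-bearing carbon at oxygen path, 14.4 kcal/mol.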